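The question is how high the barrier of the step `c1(oc2c(ccc(c2)OCCCN(Cc2ccc(cc2)C)C[C:2]#[CH:3])cc1)=O.C1CCCCC1[N:7]=[N+:6]=[N-:4]>>C1CCCCC1[n:7]1[cH:3][c:2]([n:4][n:6]1)CN(Cc1ccc(C)cc1)CCCOc1cc2c(cc1)ccc(=O)o2` stands and how long the forming bonds C3-N7 and C2-N4 are at the transition state.

The forecaster judged the alkyne to be unactivated. The forecaster had the drawings, the changing bonds, the method and the questions, but no number. It reasoned that the amine substituent on the propargylic carbon withdrew only weakly by induction. It thought that the amine lone pair was not conjugated with the triple bond. The forecaster judged the coumarin and the tolyl ring and the propyl linker to be remote. It thought the cyclohexyl group a simple electron-releasing alkyl group. It concluded that neither partner gained electronic help. It expected the cost of bending both the azide and the alkyne to dominate the barrier. It reasoned that binding between the partners would add somewhat to the barrier.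

The forecaster expected the forming bonds at the transition state to be far longer than in the final ring. It expected the difference between them to be mild. It reasoned that C2 carried the propargylic substituent and was the more hindered alkyne carbon. The forecaster expected N4 to approach C2 slightly less closely for that reason. It reasoned that C3 carried only hydrogen and could approach N7 more closely.

As drawn, the step is a cycloaddition of an azide to a terminal alkyne that gives the 1,4-triazole. In the reactants C2 and C3 are joined by the triple bond, and the azide chain runs N7, N6, N4 with the cyclohexyl ring on N7. C3-N7 and C2-N4 form between reactants and product, and both are bonds of the triazole ring.

The origin of the energies and structures is a neural network potential, OrbMol v2. The potential aims to copy ωB97M-V with def2-TZVPD. A small network trained on similar steps at the potential's target DFT level corrected both geometries and energies. On the height of this step, the scale is gas-phase electronic energy, from the complex of the two partners. The calculation arrives at a barrier of 27.6 kcal/mol. The blind guess of 23.0 kcal/mol for the barrier came out 4.6 kcal/mol too low. For the whole step the balance comes to a reaction energy of -69.3 kcal/mol from start to end of the path. The start is one located arrangement of the partners, in one conformer, which need not be the lowest.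

The triazole ring of the product holds C3-N7 measuring 1.35 Å in the path's last minimum and C2-N4 measuring 1.36 Å in the path's last minimum. On the saddle point, GFN2-xTB gave both the charges and the Wiberg bond orders. The forming bonds there show a C3-N7 bond order of 0.28 in the transition structure and a C2-N4 bond order of 0.27. The bonds inherited from the reactants stand at a C3-C2 bond order of 2.57, an N7-N6 bond order of 1.45 and an N6-N4 bond order of 2.10.

The same picture gives the distances. The computed structure has C3-N7 at 2.10 Å in the transition structure. The guess of 2.13 Å for C3-N7 turned out 0.03 Å too long. Its partner bond shows C2-N4 at 2.16 Å at the transition state. The forecast of 2.20 Å for C2-N4 lay 0.04 Å too long.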